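`O=[c:6]1[o:7][c:1](-c2ccc(C(F)(F)F)o2)[n:5][s:4]1`

Notes to self on this one. C1 carries the furan ring, and that ring bears the trifluoromethyl group. C6 carries the carbonyl oxygen and sits between O7 and S4. O7 bridges C6 and C1, while N5 links C1 to S4. The ring as drawn has five members. The reaction as drawn: `O=[c:6]1[o:7][c:1](-c2ccc(C(F)(F)F)o2)[n:5][s:4]1>>O=[C:6]=[O:7].FC(F)(F)c1ccc([C:1]#[N+:5][S-:4])o1`.

As drawn, from left to right, this step is a loss of carbon dioxide from a 1,3,4-oxathiazol-2-one to a nitrile sulfide.

Reading the two sides against each other, C1-O7 and S4-C6 break, and no new bond forms. On the right, C1 and N5 are drawn with a triple bond, and C6 and O7 with a double bond. N5 carries a formal plus charge and S4 a formal minus charge. The furan ring and its trifluoromethyl group are drawn the same on both sides.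

The forecaster reasoned that the gain from carbon dioxide would offset the cost of the nitrile sulfide, and the transition state should sit in the middle of the path. The forecaster judged S4-C6 to be the weakest bond in the ring. It reasoned that C1-O7 would be stiffer and would give way only once C1-N5 had tightened, and it expected S4-C6 to change before C1-O7. The forecaster pictured a single transition state with no intermediate, and it expected one stage. The forecaster thought that disrupting the closed ring would be the dominant cost, and it expected the conjugated substituent on C1 to stabilize the emerging nitrile sulfide.

Now the path itself, from the reactant end.

Barriers are counted from the minimum at the reactant end of the path; unless something else is named they are given in electronic energy, in the gas phase, at B3LYP-D3(BJ)/def2-SVP.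

By bond order is meant the Wiberg bond order in the IAO basis, by charge the IAO charge.

The two bonds to look at are C1-O7 and S4-C6: at 50% of the stretch of the path in which the bonds change the electronic energy at B3LYP-D3(BJ)/def2-SVP in the gas phase is 35.9 kcal/mol above the minimum at the reactant end of the path, with C1-O7 at 2.00 Å (bond order 0.30), S4-C6 at 2.23 Å (0.51).

Where does the transition state lie? The transition state comes at 51% of the stretch of the path in which the bonds change.

At the transition state, C1-O7 is further along than S4-C6.

As for its position, the blind forecast that the transition state would be central does not hold: the two breaking bonds have made 63% of their change in bond order at the transition state, on average: by that measure (under 40% early, over 60% late) it is late; where it lies on the way, in per cent of the stretch, is another measure.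

For the two breaking bonds, C1-O7 reaches half of its change at 36% of the stretch of the path in which the bonds change, and S4-C6 reaches half of its change at 49% of that stretch.

And the sequence of C1-O7 and S4-C6? The blind forecast that S4-C6 would change before C1-O7 along the path has the numbers leaning against it: they put C1-O7 ahead, though not by enough on every measure for a firm call.

On the shape of the path, the forecast that the path would run in one stage holds: along the path the bonds change in one stage.

How high is the climb? It comes out as a 44.7 kcal/mol barrier in electronic energy above the minimum at the reactant end of the path at ωB97M-V/def2-TZVP//B3LYP-D3(BJ)/def2-SVP in the gas phase. Beside it stands a 35.9 kcal/mol barrier in electronic energy above the minimum at the reactant end of the path at B3LYP-D3(BJ)/def2-SVP in the gas phase.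

The blind forecast of 32.0 kcal/mol for the barrier in electronic energy above the minimum at the reactant end of the path at B3LYP-D3(BJ)/def2-SVP in the gas phase lies 3.9 kcal/mol under the calculated value.

Then, for C1-O7 and S4-C6 once more, at 96% of the stretch of the path in which the bonds change the electronic energy at B3LYP-D3(BJ)/def2-SVP in the gas phase is 21.4 kcal/mol above the minimum at the reactant end of the path, with C1-O7 at 2.41 Å (bond order 0.02), S4-C6 at 2.68 Å (0.11).

The point at 96% of that stretch is not the path's end: its energy stands 13.7 kcal/mol above the minimum at the product end of the path.

The calculation gives a reaction energy of 7.7 kcal/mol in electronic energy between the minima at the two ends of the path at B3LYP-D3(BJ)/def2-SVP in the gas phase. With the geometries unchanged, a better level, ωB97M-V/def2-TZVP, gives this step a reaction energy of +18.2 kcal/mol.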